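In `C[C:4](C)(C[CH3:2])[OH:5]>>C[C:4]1(C)C[CH2:2]1.[OH2:5]` a hydroxyl group, two methyl groups and an ethyl group sit on C4, and C2 is the methyl end of that ethyl group. The steps of one class all share one pattern of changing bonds between the same elements; in this step a carbon-carbon bond forms, a hydrogen-oxygen bond forms, a carbon-hydrogen bond breaks and a carbon-oxygen bond breaks; the members are steps that start from one molecule, taken from two public data sets and computed anew. Of a structure only the changing bonds, and which of them have an atom in common, decide on membership; 10 non-hydrogen atoms is the largest member's size.

What is the starting molecule? It is a tertiary alcohol with five carbons and one oxygen, and it stands alone on its side of the arrow. C4 is the carbinol carbon and bears no hydrogen. O5 is the hydroxyl oxygen on C4.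

How are the reacting atoms linked? C2 and C4 are joined through one methylene carbon, which carries no label. H2 is one of the three hydrogens on C2. O5 and H2 sit on the two opposite ends of the chain that runs from C4 through the methylene carbon to C2.

Which bonds change? C2-H2 breaks and C4-O5 breaks. C2-C4 forms and O5-H2 forms. At the saddle point C2, H2, O5 and C4 make up a ring of four atoms.

What comes out? Two molecules. One is water, which holds O5 and H2. The other is a hydrocarbon, a ring of three carbons. C4 now bears two methyl groups and two ring bonds, and C2 is a ring methylene.

One level throughout, B3LYP-D3(BJ)/def2-SVP, geometries and harmonic frequencies included; 298.15 K, an ideal gas at 1 atm; in this class one molecule passes through the saddle point; each barrier is taken from the minimum at the reactant end of the path. Zero-point energy, thermal enthalpy and entropy all change on the way up; the first two changes, and minus the temperature times the third, make the electronic barrier a free energy of activation. This step's barrier is 93.5 kcal/mol in electronic energy and 86.6 kcal/mol in free energy: a correction of -6.9 kcal/mol. The entropy term alone comes to -0.8 kcal/mol: a single molecule keeps its translation and nearly all its rotation on the way to the saddle point. In the 34 steps counted for this class the median correction is -4.8 kcal/mol, four in five from -6.7 kcal/mol to -3.3 kcal/mol; this step's correction lies under that range. With 4.8 kcal/mol taken off, the electronic barrier met the barrier in free energy within 1.9 kcal/mol in at least four of five counted steps; the same serves for a further step of the class. Checked on this step itself: 88.7 kcal/mol from the rule, 86.6 kcal/mol from the calculation, a distance of 2.1 kcal/mol, outside the margin.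

How often such an estimate holds was counted on some computed cases of the class; for further cases it may hold less often.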